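`C[N:1]=[C:2]=[N:4]c1cccc(Cl)c1.[O:9]=[CH:7][OH:8]`

Start with what is on the page. The carbodiimide has three atoms in a row, N1, C2 and N4. N1 carries a methyl group, N4 carries a chlorophenyl ring with the chlorine meta to the nitrogen, and C2 between them has only those two nitrogens as neighbours. The acid has one carbon, C7, with a hydrogen on it, a double bond to O9 and a single bond to O8, and O8 holds H8. Drawn with its labels, the step is `C[N:1]=[C:2]=[N:4]c1cccc(Cl)c1.[O:9]=[CH:7][OH:8]>>C/[N:1]=[C:2](/[NH:4]c1cccc(Cl)c1)[O:9][CH:7]=[O:8]`. As drawn, from left to right, this step is an addition of a carboxylic acid to a carbodiimide over a ring of six, giving the O-acylisourea.

Reading one side against the other, two bonds form, N4-H8 and C2-O9, and one breaks, O8-H8. H8 leaves O8 for N4, and O9, the oxygen drawn double in the acid, becomes the one on C2. In the same step C7-O8 rises to a double bond, O9-C7 drops to a single bond, and N4-C2 drops to a single bond.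

Now to the calculation. The level is B3LYP-D3(BJ)/def2-SVP in the gas phase, the energies are given in electronic energy and a barrier is counted from the complex of the two partners, unless something else is named. The bond orders are of Wiberg's kind, in the IAO basis.

With those bonds in mind, where on the path does the transition state lie? The transition state lies at 46% of the stretch of the path in which the bonds change. At that point, look at H8 and its two neighbours, O8 and N4, and at the pair C2 and O9. 46% into the stretch of the path in which the bonds change, the electronic energy at B3LYP-D3(BJ)/def2-SVP in the gas phase stands at 15.3 kcal/mol above the complex of the two partners; N4-H8 is 1.19 Å long (bond order 0.52), C2-O9 is 2.08 Å long (0.24), O8-H8 is 1.31 Å long (0.34). The height to note from that structure is a barrier that comes to 15.3 kcal/mol above the complex of the two partners, in electronic energy at B3LYP-D3(BJ)/def2-SVP in the gas phase. Next to it stands a barrier that comes to 17.2 kcal/mol above the complex of the two partners, in electronic energy at ωB97M-V/def2-TZVP//B3LYP-D3(BJ)/def2-SVP in the gas phase.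

Which of the two new bonds has come further at the transition state? At the transition state, N4-H8 is further along than C2-O9. And how do O8-H8 and N4-H8 compare there? At the transition state, O8-H8 and N4-H8 are about equally far along. How far along is the whole set of changing bonds at that point? At the transition state the three forming and breaking bonds stand, on average, at 47% of their change in bond order; under 40% counts as early and over 60% as late, so it is central; the per cent of the stretch measures something else, the place on the way.

Do the bonds change together or one after the other? Along the path O8-H8 changes before C2-O9, and along the path O8-H8 and N4-H8 change together. Along the path the bonds change in one stage. By which point of the path has each bond made half of its change? O8-H8 has made half of its change by 44% of the stretch of the path in which the bonds change, and C2-O9 has made half of its change by 64% of that stretch.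

Then look again at the same three bonds, N4-H8, C2-O9 and O8-H8. 73% into the stretch of the path in which the bonds change, the electronic energy at B3LYP-D3(BJ)/def2-SVP in the gas phase stands at 9.2 kcal/mol above the complex of the two partners; N4-H8 is 1.04 Å long (bond order 0.74), C2-O9 is 1.77 Å long (0.56), O8-H8 is 1.59 Å long (0.14). From the point at 73% of that stretch the energy has 14.0 kcal/mol yet to fall to the minimum at the product end of the path. The step has a reaction energy of -4.8 kcal/mol between the minima at the two ends of the path, in electronic energy at B3LYP-D3(BJ)/def2-SVP in the gas phase.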